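`C[C:8](=[CH2:3])[CH2:5][O:6][S@@:2](=O)c1cc(F)cc(F)c1`

Five reacting atoms make up the ring at the saddle point of this step: S2, O6, C5, C8 and C3, in `C[C:8](=[CH2:3])[CH2:5][O:6][S@@:2](=O)c1cc(F)cc(F)c1>>C[C:8]([CH2:3][S:2](=O)(c1cc(F)cc(F)c1)=[O:6])=[CH2:5]`. As drawn, from left to right, this step is a [2,3] rearrangement of an allyl sulfinate to an allyl sulfone. Before trusting any energy, read the drawn structures. In the reactant, O6 joins C5 to S2, and C3 is the methylene end of the double bond to C8, which also bears the methyl group. S2 carries the difluorophenyl ring and a second oxygen. C3-S2 forms and C5-O6 breaks. C3-C8 drops to a single bond, C8-C5 rises to a double bond, and O6-S2 gains double-bond character.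

What has to be known before a barrier is quoted? First, where the structures come from. The saddle point and the minima on both sides were optimised at B3LYP-D3(BJ)/def2-SVP, in gas phase. Every other level here is a single point on those structures. Is one number enough for this step? What does the dispersion term contribute, and what does the basis set do? For what comes next, unless the sentence names something else, read every energy as electronic energy at B3LYP-D3(BJ)/def2-SVP in the gas phase and every barrier as measured from the reactant at its lowest located minimum. Take the dispersion term: at B3LYP-D3(BJ)/def2-SVP, in electronic energy, the D3(BJ) dispersion term raises the barrier, counted from the reactant at its lowest located minimum, by 1.6 kcal/mol. Now the basis set: going from B3LYP-D3(BJ)/def2-SVP to B3LYP-D3(BJ)/6-31G(d)//B3LYP-D3(BJ)/def2-SVP, in electronic energy in the gas phase, lowers the barrier, counted from the reactant at its lowest located minimum, by 2.0 kcal/mol.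

A shift is a difference, and a difference leaves the height open. How high does the saddle point stand at each level? In the calculation, one set of structures, the saddle point and the minima on both sides as optimised at B3LYP-D3(BJ)/def2-SVP, gives a barrier in electronic energy above the reactant at its lowest located minimum in the gas phase of 36.6 kcal/mol at B3LYP-D3(BJ)/def2-SVP, 35.0 kcal/mol at B3LYP/def2-SVP and 34.6 kcal/mol at B3LYP-D3(BJ)/6-31G(d).

One more thing has to be known: where the product lies against the reactant. Does the sign of the reaction energy stay the same from level to level? The step comes out with a 2.6 kcal/mol reaction energy between the reactant and the product, each at its lowest located minimum, in electronic energy at B3LYP-D3(BJ)/def2-SVP in the gas phase. Beside it stands a 2.5 kcal/mol reaction energy between the reactant and the product, each at its lowest located minimum, in electronic energy at B3LYP/def2-SVP//B3LYP-D3(BJ)/def2-SVP in the gas phase. The remaining single point has a -1.5 kcal/mol reaction energy between the reactant and the product, each at its lowest located minimum, in electronic energy at B3LYP-D3(BJ)/6-31G(d)//B3LYP-D3(BJ)/def2-SVP in the gas phase. Outside that comparison, for steps of this kind the more reliable ωB97M-V/def2-TZVP puts the reaction energy about 10 kcal/mol lower than B3LYP-D3(BJ)/6-31G(d) does, which would make it about -12 kcal/mol for this step.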